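Which bonds have to be made and broken, and between which labelled atoms, can be read from the reaction `O=c1o[cH:2][cH:3][cH:8][cH:4]1.C[C:1](c1ccc(F)cc1)=[CH2:5]>>C[C@@:1]1(c2ccc(F)cc2)[C@H:4]2C(=O)O[C@H:2]([CH:3]=[CH:8]2)[CH2:5]1`. As drawn, from left to right, this step is a Diels-Alder reaction of a 2-pyrone with an alkene. Two bonds form, C4-C1 and C2-C5, and no bond breaks outright; the remaining changes are changes of bond order. The pyrone `O=c1o[cH:2][cH:3][cH:8][cH:4]1` is a six-membered ring of five carbons and one oxygen. Its ring oxygen is bonded to C2 on one side and to the carbonyl carbon on the other, and the carbonyl carbon is bonded to C4. The chain C2, C3, C8, C4 links the two ends of this ester group, and each of its four carbons bears one hydrogen. Drawn with localised bonds, the ring has double bonds at C3-C2 and C4-C8, with a single bond at C8-C3 between them. The alkene `C[C:1](c1ccc(F)cc1)=[CH2:5]` has two distinct ends. C5 is a methylene end with two hydrogens, and C1 bears a methyl group and a phenyl ring with fluorine para to the point of attachment. C4, next to the carbonyl carbon, bonds to C1, and C2, next to the ring oxygen, bonds to C5. C3-C2 drops to a single bond, C4-C8 drops to a single bond, and C1-C5 drops to a single bond, while C8-C3 rises to a double bond. The product `C[C@:1]1(c2ccc(F)cc2)[CH2:5][C@H:2]2[CH:3]=[CH:8][C@@H:4]1C(=O)O2` contains a new six-membered carbocycle, made up of C1, C4, C8, C3, C2 and C5, and the ester group bridges C2 and C4. C1 is now a quaternary carbon, bearing the methyl group, the aryl ring, C4 and C5. C4 and C2 each keep one hydrogen, and C5 is a methylene link between C1 and C2. Both barriers are electronic energies in the gas phase, counted from the separated molecules, on geometries from B3LYP-D3(BJ)/def2-SVP. The barrier of this step: 25.9 kcal/mol at B3LYP/def2-SVP; 13.6 kcal/mol at B3LYP-D3(BJ)/def2-SVP; the move, -12.3 kcal/mol. For that change the class's median is -12.5 kcal/mol over 31 steps computed alike; eight of ten lie between -13.8 kcal/mol and -11.2 kcal/mol; this step lies inside that span. The barrier at B3LYP/def2-SVP with the class's median added came within 1.3 kcal/mol of the barrier at B3LYP-D3(BJ)/def2-SVP in eight of ten or more of these steps: allow for as much on a next step of the class. Held against this step: the sum, 13.4 kcal/mol, lies 0.2 kcal/mol from the barrier at B3LYP-D3(BJ)/def2-SVP, 13.6 kcal/mol: inside the allowance.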